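`CS[C:5](=[S:3])[O:8][CH2:1][CH:6](C)C`

Six atoms make up the ring in which this fragmentation takes place: H6, C6, C1, O8, C5 and S3. In the reactant `CS[C:5](=[S:3])[O:8][CH2:1][CH:6](C)C` five of the ring's links are bonds as drawn. H6 sits on C6, C6 is joined to the methylene carbon C1, C1 to O8, O8 to C5, and C5 carries S3 as a thione sulfur. The sixth link, between S3 and H6, is what closes the ring. The products are `CS[C:5]([SH:3])=[O:8]` and the alkene `C[C:6](C)=[CH2:1]`.

Read from the drawn structures, the changes are these. H6-S3 forms. H6-C6 breaks. C1-O8 breaks, and with it the molecule parts into two fragments. C6-C1 rises to a double bond, O8-C5 rises to a double bond, and C5-S3 drops to a single bond. The methylsulfanyl group on C5 and the two methyl groups on C6 are carried along unchanged.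

The drawing leaves several matters open. Does the hydrogen leave carbon and arrive at sulfur in one motion? Where on the path does the transition state lie? How high is the barrier?

Two conventions are needed for what comes next. On energies, what follows is electronic energy at B3LYP-D3(BJ)/def2-SVP in the gas phase wherever nothing else is named, with each barrier counted from the minimum at the reactant end of the path. On the electronic descriptors, the bond orders are of Wiberg's kind, in the IAO basis and the charges are IAO charges.

The things to look at in the molecule are the distance from H6 to S3, the length of the bond that still holds H6 on C6, and the link from C1 to O8. The calculation gives a point on the reactant side: at 27% of the stretch of the path in which the bonds change the electronic energy at B3LYP-D3(BJ)/def2-SVP in the gas phase is 25.0 kcal/mol above the minimum at the reactant end of the path, with H6-S3 at 2.04 Å (bond order 0.08), H6-C6 at 1.09 Å (0.84), C1-O8 at 1.54 Å (0.83).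

The next place of interest is the region where the hydrogen stands between its two partners, with the same three links to be read again. There the calculation places a second point: at 75% of that stretch the energy is 38.5 kcal/mol, with H6-S3 at 1.70 Å (bond order 0.46), H6-C6 at 1.35 Å (0.43), C1-O8 at 2.11 Å (0.23).

On the location of the saddle point, the transition state comes at 68% of the stretch of the path in which the bonds change. As to the course of the path as a whole, the path runs in one stage.

The top of this path corresponds to a barrier of 39.4 kcal/mol in electronic energy above the minimum at the reactant end of the path at B3LYP-D3(BJ)/def2-SVP in the gas phase. A single-point evaluation on the same geometries gives a barrier of 46.7 kcal/mol in electronic energy above the minimum at the reactant end of the path at M06-2X/def2-TZVP//B3LYP-D3(BJ)/def2-SVP in the gas phase.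

There remains the question about the hydrogen, and on this the calculation is explicit: along the path H6-C6 and H6-S3 change together.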